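`Fc1ccc([C:7]#[N+:1][O-:9])cc1.C/[CH:2]=[CH:3]/C>>C[C@@H:2]1[C:7](c2ccc(F)cc2)=[N:1][O:9][C@H:3]1C`

`Fc1ccc([C:7]#[N+:1][O-:9])cc1.C/[CH:2]=[CH:3]/C=O>>C[C@@H:2]1[C:7](c2ccc(F)cc2)=[N:1][O:9][C@H:3]1C=O`

Read from left to right, both reactions drawn here are of one class: each is a 1,3-dipolar cycloaddition of a nitrile oxide to an alkene.

What stays the same in both reactions is the nitrile oxide: a benzene ring with fluorine on one carbon and, on the carbon opposite, the chain C7, N1, O9. C7 is triple-bonded to N1, N1 carries a formal plus charge and O9 a formal minus charge. The partner in both is a trans alkene, with its double bond between C2 and C3 and a methyl group on C2. Two bonds form, the same two in each reaction: C7-C2 and O9-C3. No bond breaks as drawn. C2-C3 drops to a single bond, and C7-N1 stands as a double bond in the product.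

The one group that is changed sits on C3. In the methyl member C3 carries a methyl group. In the formyl member C3 carries a formyl group, a carbon bearing one hydrogen and a double-bonded oxygen. C3 is itself an atom that takes a new bond, with the group attached directly to it. The group is drawn unchanged in the product. Each product is a five-membered ring of C2, C7, N1, O9 and C3, with the fluorophenyl ring on C7 and the methyl group on C2. C2 and C3 are both stereocentres in the drawn products.

The zero of both barriers is the separated molecules; gaps of 1.0 kcal/mol or less are left uncalled; the numbers compared are electronic energies at B3LYP-D3(BJ)/def2-SVP; no structure is optimised anew in the solvent model: the geometries are the gas-phase ones.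

In the gas phase one finds a barrier of 9.9 kcal/mol for the methyl member and of 8.1 kcal/mol for the formyl member: the formyl member has the lower barrier, by 1.8 kcal/mol.

The methyl member's barrier stands at 10.6 kcal/mol and the formyl member's at 9.2 kcal/mol in a conductor-like polarizable continuum model of toluene, a gap of 1.4 kcal/mol with the formyl member as the lower.

Between the gas phase and the conductor-like model of toluene the two barriers move by +0.7 kcal/mol (the methyl member) and +1.1 kcal/mol (the formyl member): the gap (the formyl member's barrier less the methyl member's) goes from -1.8 kcal/mol to -1.4 kcal/mol and so moves by 0.4 kcal/mol.

Among 781 counted pairs that 884 reactions of the class form, a single barrier moves by a median of 0.9 kcal/mol, the gap of a pair by a median of 0.2 kcal/mol, signs left aside; eight of ten gaps stay within 0.4 kcal/mol; where the gap is called in the gas phase, in 445 pairs, the order holds in the conductor-like model of toluene in 420, turns in none and is too close to call in 25; this pair is among those counted.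

As for a further pair of this class, the estimate of the gap in the conductor-like model of toluene is the gap in the gas phase, to within 0.4 kcal/mol in eight cases of ten; a single barrier is another matter: its median move, 0.9 kcal/mol, is at least twice the gap's, 0.2 kcal/mol; none of these numbers says how accurate the continuum model is.

Worked on this pair: a move of 0.4 kcal/mol, within the allowance of 0.4 kcal/mol; the formyl member has the lower barrier in the gas phase and in the conductor-like model of toluene alike: the order holds.

How often such an estimate holds was counted on some computed cases of the class; for further cases it may hold less often.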